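I start with the drawing. The 4-(trifluoromethyl)phenyl member runs `FC(F)(F)c1ccc([SiH2:3][CH2:1][C:5]#[N:2])cc1>>FC(F)(F)c1ccc([SiH2:3][N:2]=[C:5]=[CH2:1])cc1`. The other member starts from `COc1ccccc1[SiH2:3][CH2:1][C:5]#[N:2]`, with 2-methoxyphenyl on silicon. Si3 carries two hydrogens, the aryl ring and C1. C1 is joined to C5, and C5 is joined to N2 by a triple bond. I commit to the bonds as drawn: Si3-N2 forms, Si3-C1 breaks, C1-C5 rises to a double bond, and C5-N2 drops to a double bond. The one change is the aryl group, and it stands directly on Si3, the atom that swaps partners. The ring itself changes no bond. The trifluoromethyl group stands para to Si3, and the methoxy group stands ortho to it.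

Now the forecast from the structures alone. The forecaster reasoned that a more electrophilic silicon would accept the nitrogen lone pair more readily. It expected the trifluoromethyl group to make silicon more Lewis acidic. It expected the ortho oxygen to stabilize the starting minimum through a weak contact with silicon. The forecaster concluded that the trifluoromethyl member would have the lower barrier. It thought a remote substituent on the aryl group would shift this barrier by a small margin.

Energies are given in electronic energy at ωB97M-V/def2-TZVP//B3LYP-D3(BJ)/def2-SVP in the gas phase, unless something else is named, and a barrier is counted from the reactant at its lowest located minimum. The blind forecast that the 4-(trifluoromethyl)phenyl member would have the lower barrier holds: the barrier in electronic energy above the reactant at its lowest located minimum at ωB97M-V/def2-TZVP//B3LYP-D3(BJ)/def2-SVP in the gas phase for the 2-methoxyphenyl member, 56.0 kcal/mol, is higher than that for the 4-(trifluoromethyl)phenyl member, 51.4 kcal/mol. On the size of the gap, the blind forecast of 1.5 kcal/mol for the gap by which the 4-(trifluoromethyl)phenyl member would lie below the other, both barriers taken in electronic energy above the reactant at its lowest located minimum at ωB97M-V/def2-TZVP//B3LYP-D3(BJ)/def2-SVP in the gas phase, came out 3.1 kcal/mol too small. I set the two members side by side: the barrier in electronic energy above the reactant at its lowest located minimum at ωB97M-V/def2-TZVP//B3LYP-D3(BJ)/def2-SVP in the gas phase of the 4-(trifluoromethyl)phenyl member lies 4.6 kcal/mol below that of the 2-methoxyphenyl member.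

Now the saddle points, one bond at a time. The change sits on silicon, so I take the breaking bond. Si3-C1 at the transition state of the 4-(trifluoromethyl)phenyl member, 2.39 Å, is shorter than that bond at the transition state of the 2-methoxyphenyl member, 2.43 Å. Now the forming bond. The calculation has an Si3-N2 distance of 2.26 Å at the transition state of the 2-methoxyphenyl member, beside an Si3-N2 distance of 2.23 Å at the transition state of the 4-(trifluoromethyl)phenyl member.

How far have the bonds come? The bond orders are of Wiberg's kind, in the IAO basis, at B3LYP-D3(BJ)/def2-SVP. The mean share of their change in bond order that the two forming and breaking bonds have made at the transition state of the 2-methoxyphenyl member, 49%, and that at the transition state of the 4-(trifluoromethyl)phenyl member, 49%, are about the same. I look inside each member. At the transition state of the 2-methoxyphenyl member, Si3-N2 is less advanced than Si3-C1. Si3-C1 is further along than Si3-N2 at the transition state of the 4-(trifluoromethyl)phenyl member. How evenly do the two bonds change? The synchronicity at the transition state of the 2-methoxyphenyl member, 0.48, is smaller than that at the transition state of the 4-(trifluoromethyl)phenyl member, 0.54. And the place on the path? The transition state is central in both members.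

Where does the step end? The reaction energy in electronic energy between the reactant and the product, each at its lowest located minimum at ωB97M-V/def2-TZVP//B3LYP-D3(BJ)/def2-SVP in the gas phase for the 2-methoxyphenyl member, 10.8 kcal/mol, and that for the 4-(trifluoromethyl)phenyl member, 10.1 kcal/mol, are about the same. One more pair of barriers remains. The barrier in electronic energy above the reactant at its lowest located minimum at B3LYP-D3(BJ)/def2-SVP in the gas phase for the 2-methoxyphenyl member, 59.2 kcal/mol, is higher than that for the 4-(trifluoromethyl)phenyl member, 54.6 kcal/mol.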